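`C[Si](C)(C)[C@H:8]1[C:4](=O)[CH:3]=[C:6]1c1ncco1>>C[Si](C)(C)/[CH:8]=[C:6](\c1ncco1)[CH:3]=[C:4]=O`

`C[Si](C)(C)[C@@H:8]1[C:4](=O)[CH:3]=[C:6]1F>>C[Si](C)(C)/[CH:8]=[C:6](\F)[CH:3]=[C:4]=O`

The two reactions shown share their class: either one, taken from left to right as drawn, is an electrocyclic ring opening of a cyclobutenone to a vinylketene.

The group on C6 is the single change between the two structures: an oxazol-2-yl group in the oxazol-2-yl member, a fluorine atom in the fluoro member. On the left-hand side of each reaction stands a four-membered carbon ring made up of C3, C4, C6 and C8, with a carbonyl oxygen on C4, a trimethylsilyl group on C8 and a double bond between C3 and C6. On the right-hand side stands an open chain of those four carbons, running C8, C6, C3, C4, with the oxygen at its C4 end. For both members the drawn changes are these. The C4-C8 bond breaks, so the right-hand side has no four-membered ring. C6-C8 rises to a double bond, C3-C6 drops to a single bond, and C4-C3 rises to a double bond, which leaves C4 with two double bonds, one to C3 and one to oxygen. The changed group stands on C6 on both sides of each reaction. C6 is itself an atom whose bonds change, as an end of C3-C6 and of C6-C8. It is next to C8, one end of C4-C8.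

The reaction energies compared are electronic ones, for the gas phase; two reaction energies within 1.0 kcal/mol of each other are too close to call; otherwise the more negative one is named as the lower; one definition serves both members: right-hand side less left-hand side, taken between the reactant and the product, each at its lowest located minimum; the same structures, those optimised at B3LYP-D3(BJ)/def2-SVP, are used at both levels.

The oxazol-2-yl member has a reaction energy of -1.5 kcal/mol at B3LYP-D3(BJ)/def2-SVP, the fluoro member one of -6.2 kcal/mol, so that the fluoro member lies 4.7 kcal/mol lower.

At B3LYP-D3(BJ)/def2-TZVP the oxazol-2-yl member shows a reaction energy of -3.1 kcal/mol, the fluoro member one of -8.4 kcal/mol: the fluoro member is lower in reaction energy by 5.3 kcal/mol.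

On paper, the fluoro member's reaction forwards and the oxazol-2-yl member's backwards add up to an exchange, whose energy is the fluoro member's reaction energy less the oxazol-2-yl member's.

From B3LYP-D3(BJ)/def2-SVP to B3LYP-D3(BJ)/def2-TZVP, -1.6 kcal/mol is the shift of the oxazol-2-yl member's reaction energy and -2.2 kcal/mol that of the fluoro member's; the difference was -4.7 kcal/mol and becomes -5.3 kcal/mol: a change of 0.6 kcal/mol.

Within the class (350 counted pairs from 307 reactions), by size, reaction energies shift by 1.9 kcal/mol in the median and differences change by 0.7 kcal/mol; eight in ten differences change by no more than 1.4 kcal/mol; a lower member can be named at B3LYP-D3(BJ)/def2-SVP in 259 pairs: at B3LYP-D3(BJ)/def2-TZVP the same member is lower in 220, the other in none, and the call is too close in 39; this pair was itself counted.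

Looking ahead to the next pair of this class, estimate the difference at B3LYP-D3(BJ)/def2-TZVP by the one at B3LYP-D3(BJ)/def2-SVP; eight times out of ten the two lie within 1.4 kcal/mol; the lower member stays the lower in 220 of 259 pairs that can be ranked; the 0.7 kcal/mol of a difference compares with 1.9 kcal/mol for a reaction energy on its own: at least double; whether either level is right in itself, these counts do not say.

Held against that rule, this pair's difference changes by 0.6 kcal/mol, within the rule's 1.4 kcal/mol; at B3LYP-D3(BJ)/def2-SVP as at B3LYP-D3(BJ)/def2-TZVP, the lower reaction energy belongs to the fluoro member.

How often such an estimate holds was counted on some computed cases of the class; for further cases it may hold less often.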